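`CO[C:11]1=[C:8](C)[C@H:1]2[C:6](=O)[O:3][C@@H:2]1[C:9](C(F)(F)F)=[CH:5]2>>O=[C:6]=[O:3].CO[c:11]1[cH:2][c:9](C(F)(F)F)[cH:5][cH:1][c:8]1C`

`C[C:8]1=[C:11](C(F)(F)F)[C@H:2]2[C:9](C(F)(F)F)=[CH:5][C@@H:1]1[C:6](=O)[O:3]2>>O=[C:6]=[O:3].C[c:8]1[cH:1][cH:5][c:9](C(F)(F)F)[cH:2][c:11]1C(F)(F)F`

One class holds both reactions shown: taken from left to right as drawn, either one is a retro-Diels-Alder loss of carbon dioxide from the bicyclic adduct of a 2-pyrone and an alkyne.

One group is changed between the two structures: C11 carries a methoxy group in the methoxy member and a trifluoromethyl group in the trifluoromethyl member. On the left-hand side of each reaction stands one bicyclic lactone. Its carbocycle of six atoms runs C1, C8, C11, C2, C9, C5, with double bonds at C8-C11 and C5-C9, and the bridgehead carbons C1 and C2 are tied across that ring by the lactone bridge of C6 and O3. On the right-hand side stand two molecules: carbon dioxide, made of C6, O3 and the carbonyl oxygen on C6, and a benzene ring built from the six carbons of the carbocycle. Two bonds break in both reactions, C1-C6 and C2-O3, and the bridge is gone. O3-C6 rises to a double bond. C1-C5, C1-C8, C9-C2 and C2-C11, drawn single on the left, become ring bonds of the benzene ring, as do C5-C9 and C8-C11, drawn double on the left. On the left-hand side the changed group sits on C11, a ring carbon next to C2, the bridgehead that gives up O3, and two bonds from C1. On the right-hand side it sits on the benzene ring at C11, between C2 and C8.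

Reactants and products keep the structures optimised at B3LYP-D3(BJ)/def2-SVP, at whichever level their energy is computed; for both members the reaction energy is taken between the separate, relaxed molecules of the two sides, right-hand side less left-hand side; what is compared throughout is the electronic reaction energy in the gas phase; a difference of 1.0 kcal/mol or less is too close to call; above that, the lower reaction energy is the more negative or less positive one.

The methoxy member has a reaction energy of -55.8 kcal/mol at B3LYP/def2-SVP, the trifluoromethyl member one of -51.9 kcal/mol: a difference of 3.9 kcal/mol, and the methoxy member lies lower.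

For the reaction energy at B3LYP-D3(BJ)/def2-SVP the calculation returns -49.9 kcal/mol for the methoxy member and -46.3 kcal/mol for the trifluoromethyl member; the two differ by 3.6 kcal/mol, with the methoxy member the lower.

On paper, the trifluoromethyl member's reaction forwards and the methoxy member's backwards add up to an exchange, whose energy is the trifluoromethyl member's reaction energy less the methoxy member's.

On going from B3LYP/def2-SVP to B3LYP-D3(BJ)/def2-SVP the reaction energy of the methoxy member shifts by +5.9 kcal/mol, the one of the trifluoromethyl member by +5.6 kcal/mol; that takes the difference from +3.9 kcal/mol to +3.6 kcal/mol: a change of 0.3 kcal/mol.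

Within the class (329 counted pairs from 247 reactions), a pair's difference changes by a median of 0.2 kcal/mol, against 5.8 kcal/mol for a reaction energy alone, both as sizes; in eight pairs out of ten the change is 0.4 kcal/mol or less; for the 251 pairs that can be ranked at B3LYP/def2-SVP, the ranking at B3LYP-D3(BJ)/def2-SVP is the same in 239, reversed in none and too close to call in 12; the pairs counted for the class include this pair.

Given a further pair from this class, the difference at B3LYP/def2-SVP is kept as the estimate at B3LYP-D3(BJ)/def2-SVP, with 0.4 kcal/mol either way covering eight cases out of ten; in 239 of the 251 ranked pairs the lower member stays the same; one reaction energy alone shifts by 5.8 kcal/mol in the median, at least double the 0.2 kcal/mol of a difference; agreement between the two settings is counted; the accuracy of either level is a separate matter.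

This pair's own difference changes by 0.3 kcal/mol between the two settings, within the rule's 0.4 kcal/mol; at B3LYP/def2-SVP as at B3LYP-D3(BJ)/def2-SVP, the lower reaction energy belongs to the methoxy member.

How often such an estimate holds was counted on some computed cases of the class; for further cases it may hold less often.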